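At the reactant end of the path two intact molecules lie side by side: `CC(C)C`, written with its reacting atoms as `C[CH:1](C)[CH3:7]`, and `N/C=C/N`, written as `N/[CH:6]=[CH:2]/N`. In the alkane, C1 is the carbon that bears two unlabelled methyl groups, the hydrogen H1 and the methyl carbon C7; H7 is one of the hydrogens on C7. In the second molecule C2 and C6 are the two carbons of the double bond, and each of them carries an amino group and one hydrogen. The products are `[CH2:7]=[C:1](C)C` and `N[CH2:6][CH2:2]N`, so both named hydrogens change their owner. C1-H1 breaks and H1-C2 forms. C7-H7 breaks and H7-C6 forms. C1-C7 rises to a double bond, and C2-C6 drops to a single bond. The reacting atoms C1, H1, C2, C6, H7 and C7 close a ring of six atoms at the transition state.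

The drawn structures leave several things open. Does the transfer of the two hydrogens run through one stage or through several? Where on the path does the transition state lie? Which of the two new bonds to carbon has come further there? How high is the barrier?

Two conventions are needed to follow the path. On the energies, the level is B3LYP-D3(BJ)/def2-SVP in the gas phase and the energies are given in electronic energy, unless something else is named; a barrier is counted from the complex of the two partners. On the bonds, bond orders are Wiberg bond orders in the IAO basis and charges are IAO charges. As to the number of stages, the path has a single stage.

The place to look on the reactant side is the distance of each hydrogen from the carbon that gives it and from the carbon that receives it: at 24% of the stretch of the path in which the bonds change the electronic energy at B3LYP-D3(BJ)/def2-SVP in the gas phase is 28.8 kcal/mol above the complex of the two partners, with H1-C2 at 1.71 Å (bond order 0.10), H7-C6 at 1.81 Å (0.07), C1-H1 at 1.10 Å (0.83), C7-H7 at 1.11 Å (0.89).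

The next thing to locate is the top of the profile. In the calculation the transition state comes at 56% of the stretch of the path in which the bonds change, and judged by how far the bond changes have come, the transition state is central. The two hydrogens can be compared at this point through the new bonds they make: H1-C2 is further along than H7-C6 at the transition state.

The height of this point answers the question on the energy. The optimised saddle point stands for a barrier of 51.8 kcal/mol in electronic energy above the complex of the two partners at B3LYP-D3(BJ)/def2-SVP in the gas phase. A single-point energy on the same geometries yields a barrier of 58.9 kcal/mol in electronic energy above the complex of the two partners at ωB97M-V/def2-TZVP//B3LYP-D3(BJ)/def2-SVP in the gas phase.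

Beyond the top, the same four distances and bond orders are read again, now with attention to what still links H1 to C1 and H7 to C7: at 76% of the stretch of the path in which the bonds change the electronic energy at B3LYP-D3(BJ)/def2-SVP in the gas phase is 36.1 kcal/mol above the complex of the two partners, with H1-C2 at 1.11 Å (bond order 0.82), H7-C6 at 1.12 Å (0.80), C1-H1 at 1.69 Å (0.11), C7-H7 at 1.67 Å (0.14).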